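`C[C:5](=[O:10])[C:7](C(F)(F)F)=[C:2]=[O:6].C[C:1]#[CH:9]>>C[c:5]1[o:10][c:1](C)[cH:9][c:2](=[O:6])[c:7]1C(F)(F)F`

`COC[C:7](=[C:2]=[O:6])[C:5](C)=[O:10].C[C:1]#[CH:9]>>COC[c:7]1[c:2](=[O:6])[cH:9][c:1](C)[o:10][c:5]1C`

The two reactions shown share their class: either one, taken from left to right as drawn, is a [4+2] cycloaddition of an alpha-oxoketene with an alkyne to a 4H-pyran-4-one.

One group separates the two structures: the trifluoromethyl member carries a trifluoromethyl group on C7, and the methoxymethyl member carries a methoxymethyl group there. The left-hand side of each reaction holds two molecules. One is the ketene, with C2 doubly bonded to O6 and to C7, and with C7 joined to the acetyl carbon C5, which bears the carbonyl oxygen O10. The other is the alkyne, its triple bond C1-C9 carrying a methyl group on C1 and a hydrogen on C9. The right-hand side holds one molecule, with a six-membered ring of O10, C1, C9, C2, C7 and C5. Two bonds are new in both members: O10-C1 forms and C2-C9 forms. No pair of atoms bonded on the left is parted on the right. C5-C7 rises to a double bond, O10-C5 drops to a single bond, C7-C2 drops to a single bond, and C1-C9 is drawn as a double bond on the right. The changed group stands on C7 on both sides: on an atom of C5-C7 and C7-C2, and next to C2, one end of the new bond C2-C9.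

One definition serves both members: right-hand side less left-hand side, taken between the separate, relaxed molecules of the two sides; two reaction energies within 1.0 kcal/mol of each other are too close to call; otherwise the more negative one is named as the lower; the reaction energies compared are electronic ones, for the gas phase; structures are not part of the comparison: reactants and products are those optimised at B3LYP-D3(BJ)/def2-SVP for both levels.

At M06-2X/def2-TZVP the trifluoromethyl member shows a reaction energy of -57.2 kcal/mol, the methoxymethyl member one of -58.2 kcal/mol; the two differ by 1.0 kcal/mol: too close to call.

The trifluoromethyl member's reaction energy at ωB97M-V/def2-TZVP amounts to -57.1 kcal/mol, the methoxymethyl member's to -59.2 kcal/mol: a difference of 2.1 kcal/mol, and the methoxymethyl member lies lower.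

The difference, the methoxymethyl member's reaction energy less the trifluoromethyl member's, is what a formal exchange would cost or give: the methoxymethyl member's reaction forwards together with the trifluoromethyl member's backwards.

Between M06-2X/def2-TZVP and ωB97M-V/def2-TZVP the shifts in reaction energy are +0.1 kcal/mol for the trifluoromethyl member, -1.0 kcal/mol for the methoxymethyl member; the difference reads -1.0 kcal/mol at M06-2X/def2-TZVP and -2.1 kcal/mol at ωB97M-V/def2-TZVP and so changes by 1.1 kcal/mol.

From 231 reactions of this class 335 pairs were formed and counted: the median sizes are 0.5 kcal/mol for the shift of a reaction energy and 0.3 kcal/mol for the change of a difference; in eight pairs out of ten the change stays at 0.6 kcal/mol or less; of 215 pairs with a lower member at M06-2X/def2-TZVP, that member is still the lower at ωB97M-V/def2-TZVP in 203, the other one in none, and the call is too close in 12; this pair was itself counted for the class.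

If a further pair from the class is to be judged, take the difference as it stands at M06-2X/def2-TZVP and use that value at ωB97M-V/def2-TZVP: eight pairs out of ten stay within 0.6 kcal/mol; in 203 of the 215 ranked pairs the lower member stays the same; a difference changes by 0.3 kcal/mol in the median, a reaction energy on its own shifts by 0.5 kcal/mol: more, though not twice as much; agreement between the two settings is counted; the accuracy of either level is a separate matter.

This pair: a change of 1.1 kcal/mol in the difference, outside the 0.6 kcal/mol that covers eight pairs in ten; at M06-2X/def2-TZVP no lower member can be named, while at ωB97M-V/def2-TZVP the methoxymethyl member lies lower.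

How often such an estimate holds was counted on some computed cases of the class; for further cases it may hold less often.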